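Which groups sit on or next to the reacting atoms? The drawn reaction is the place to read them: `Cl[C:7]1=[CH:1][CH2:11][CH2:3][CH:12]=[CH:8]1.N#C/[CH:9]=[CH:4]\C#N>>Cl[c:7]1[cH:1][cH:11][cH:3][cH:12][cH:8]1.N#C[CH2:9][CH2:4]C#N`. As drawn, from left to right, this step is a transfer of two hydrogens from a dihydroarene to an alkene, drawn as one step.

What stands at the ring carbons? The dihydroarene `Cl[C:7]1=[CH:1][CH2:11][CH2:3][CH:12]=[CH:8]1` is a six-membered carbon ring with two double bonds, C7-C1 and C12-C8, joined through the single bond C8-C7. Chlorine sits on C7. The two methylene carbons, C11 and C3, are bonded to each other; C11 is also bonded to C1, and C3 to C12, each of these being a carbon of a ring double bond. Chlorine stands on neither methylene carbon: C1 lies between it and C11, while C8 and C12 lie between it and C3.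

What stands at the alkene carbons? In `N#C/[CH:9]=[CH:4]\C#N`, C9 and C4 are joined by a double bond. Each carries one hydrogen and one cyano group, and the two cyano groups are drawn cis.

Which bonds change? Two bonds break, H11-C11 and C3-H3, and two form, H11-C9 and H3-C4: H11 passes from C11 to C9, and H3 from C3 to C4. C9-C4 drops to a single bond. In the ring, C11-C3, C11-C1, C3-C12 and C8-C7 gain double-bond character. C7-C1 and C12-C8, double in the reactant as drawn, become ring bonds drawn like the other four.

What is new in the products? `Cl[c:7]1[cH:1][cH:11][cH:3][cH:12][cH:8]1` has a benzene ring, with one hydrogen left on each of C11 and C3. In `N#C[CH2:9][CH2:4]C#N`, C9 and C4 each bear two hydrogens and a cyano group.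

Gas phase, electronic energies, barriers from the separated molecules; the geometries come from B3LYP-D3(BJ)/def2-SVP.

This step's barrier reads 27.4 kcal/mol at B3LYP/def2-SVP and 20.8 kcal/mol at B3LYP-D3(BJ)/def2-SVP, a move by -6.6 kcal/mol. That move has a median of -8.2 kcal/mol in its class (32 steps computed alike) and runs from -10.6 kcal/mol to -5.3 kcal/mol in eight of ten: this step lies inside that span. In eight of ten or more of these steps the class's median, added to the barrier at B3LYP/def2-SVP, gave the barrier at B3LYP-D3(BJ)/def2-SVP to within 2.9 kcal/mol: on a next step of the class computed alike allow for that much. For this step the sum is 19.2 kcal/mol and the barrier at B3LYP-D3(BJ)/def2-SVP 20.8 kcal/mol: 1.6 kcal/mol apart, within the allowance; with nothing added the two barriers lie 6.6 kcal/mol apart; this step is one of the 32 steps counted. With the geometries unchanged, a better level, ωB97M-V/def2-TZVP, gives this step a barrier of 31.6 kcal/mol.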